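Unchanged on both sides of this step are the chlorinated bicyclic dione, the pyrrole ring it carries and the pincer and carbon monoxide ligands on ruthenium. Here is the step: `O=c1[nH]c2cc(Cl)c(-n3ccc([CH:3]=[O:1])c3)cc2c(=O)n1O.[RuH2:4]<-1<-2(<-[C-]#[O+])<-[P](C)(CC[NH:5]2CC[P]1(C)C)C>>O=c1[nH]c2cc(Cl)c(-n3ccc([CH2:3][O-:1])c3)cc2c(=O)n1O.[RuH+:4]<-1<-2(<-[NH:5](CC[P]2(C)C)CC[P]1(C)C)<-[C-]#[O+]`. What happens here is the shift of a hydride from a ruthenium pincer complex to a carbonyl group, as far as the ion pair. The two molecules form one complex at the start. In the drawing an arrow marks a bond for which the ligand gives both electrons. In the starting complex Ru4 bears carbon monoxide and an amine pincer with two dimethylphosphino arms. An ethylene chain links N5 to each phosphorus, and N5 carries H5. Besides H4, the ruthenium carries another hydride, which stays in place throughout. The aldehyde hangs on the pyrrole ring, whose nitrogen joins the benzene ring of the dione next to the chlorine. The other ring of the dione holds a hydroxyl on one nitrogen and a hydrogen on the other. In the drawing C3-H4 forms while Ru4-H4 breaks. In the drawn end form, O1 carries the negative charge and the ruthenium the positive one. OrbMol v2 (a neural network potential) yielded geometries and energies.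

Given the drawing, the type of step and a note on the start, and no number, the forecaster began at the metal, where the hydrides sat opposite each other, and judged that each weakened the other's bond and left H4 unusually ready to go. It reckoned that the carbon monoxide drew some density away, that the electron-rich dimethylphosphino arms paid it back, and that their small methyl groups left the approach to the metal open. The aldehyde struck it as a weak acceptor, with the pyrrole nitrogen pushing electrons into the carbonyl and the distant chlorinated dione pulling back only a little, which left C3 moderately electrophilic. The real help, it thought, came from the pincer amine, whose N5-H5 would hydrogen bond to O1 from the start and tighten as charge built there, on an outer-sphere path with no ligand loss. The acidic ring groups seemed of no direct use unless folded nearby. Charge separation in the gas phase looked costly and the product metal was a cation with an open site, yet the attraction within the pair seemed enough to hold it together, and the forecaster settled on an uphill step. An uphill step pointed to a moderately late saddle lying only a little above the ion pair, with H4 about midway in transfer.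

Here is what the calculation found, starting with the hydrogen in flight. At the saddle point C3-H4 reads 1.60 Å; the guess for C3-H4 in the transition structure, 1.55 Å, came out 0.05 Å too short. At the saddle point Ru4-H4 measures 1.75 Å; on Ru4-H4 at the transition state the forecaster offered 1.87 Å, which is 0.12 Å too long. At the saddle point the angle Ru4-H4-C3 comes to 144°. Next come the contacts around the amine. O1···H5 is 1.79 Å in the transition structure, and at the transition state the angle N5-H5-O1 comes to 155°. At the transition state N5-H5 measures 1.03 Å, and O1-C3 is 1.25 Å at the saddle point. Ru4-N5 is 2.17 Å in the transition structure. No bond lengths are given for the start and the end, as too few were checked. The drawing omits it, but at the end H4 is still held by Ru4 as well. H5 stays on N5, and at the end it holds O1 in an ion pair, and its own move was not followed. OrbMol v2 imitates ωB97M-V/def2-TZVPD.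

Now to the energies. Barriers start from the starting minimum, as gas-phase electronic energy; every electronic energy carries a correction from a small network taught on similar steps at ωB97M-V/def2-TZVPD. The forward step faces a 6.9 kcal/mol barrier. The start is one located arrangement of the partners, in one conformer, which need not be the lowest. The second minimum sits 4.5 kcal/mol above the first, and the guess for the end minus the start, 10.0 kcal/mol, ended up 5.5 kcal/mol too high. That leaves 2.4 kcal/mol for the reverse step. The forecast of 13.0 kcal/mol for the barrier lay 6.1 kcal/mol too high. In one direction, forward or back, the barrier is near the method's error. Electronic energies hold no zero-point energy, while a hydrogen moves in this step. The earlier and later steps of the cycle were not calculated.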